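`COc1ccc([N:3]=[N+:1]=[N-:5])cc1.C/[CH:9]=[CH:4]/C=O`

The question: what changes in the cycloaddition of an azide to `C/[CH:9]=[CH:4]/C=O` when the group on N3 is trimethylsilyl in one reaction and 4-methoxyphenyl in the other?

Both reactions share the unsaturated aldehyde, with a methyl group on C9 and a formyl group on C4, and both share the azide chain of N3, N1 and N5. In both, N3-C9 and N5-C4 form as new bonds, while C9-C4 and N3-N1 each drop to a single bond. A ring of five atoms closes, made up of N3, N1, N5, C4 and C9. The nitrogen that bears the varied group bonds to the carbon with the methyl group, and the terminal nitrogen N5 bonds to the carbon with the formyl group. For the 4-methoxyphenyl member the whole change is `COc1ccc([N:3]=[N+:1]=[N-:5])cc1.C/[CH:9]=[CH:4]/C=O>>COc1ccc([N:3]2[N:1]=[N:5][C@@H:4](C=O)[C@@H:9]2C)cc1`, and for the trimethylsilyl member it is `C[Si](C)(C)[N:3]=[N+:1]=[N-:5].C/[CH:9]=[CH:4]/C=O>>C[Si](C)(C)[N:3]1[N:1]=[N:5][C@H:4](C=O)[C@H:9]1C`.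

The one difference lies in the azide: `COc1ccc([N:3]=[N+:1]=[N-:5])cc1` carries an aryl ring on N3, and `C[Si](C)(C)[N:3]=[N+:1]=[N-:5]` carries a silicon atom there. The changed group stands directly on an atom that gains a bond. What does this do to the barrier? How far have the new bonds come at each transition state, and what charge sits on N3 and N5? Where does each reaction end?

What follows is electronic energy at ωB97M-V/def2-TZVP on geometries from B3LYP-D3(BJ)/def2-SVP in the gas phase wherever nothing else is named, with each barrier counted from the separated molecules. For the barrier, going from the trimethylsilyl member to the 4-methoxyphenyl member lowers the barrier in electronic energy above the separated molecules at ωB97M-V/def2-TZVP//B3LYP-D3(BJ)/def2-SVP in the gas phase by 2.6 kcal/mol, from 18.8 kcal/mol to 16.2 kcal/mol.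

Now the two transition states. By bond order is meant the Wiberg bond order in the IAO basis, by charge the IAO charge, at B3LYP-D3(BJ)/def2-SVP. The varied group stands on N3. The bond to ask about next is N3-C9, and then N5-C4 at the other terminus of the azide: how far has each come in the two members? The two members are about the same in the share of its change in bond order that N3-C9 has made, the share of its change in bond order that N5-C4 has made, the charge on C9 and the charge on C4, all at the transition state.

What charge does the atom carrying the group hold? Here the charge on N3 at the transition state of the trimethylsilyl member, -0.41 e, is more negative than that at the transition state of the 4-methoxyphenyl member, -0.17 e. At the other terminus of the chain the calculation finds N5 with a charge of -0.16 e at the transition state of the trimethylsilyl member, and beside it N5 with a charge of -0.14 e at the transition state of the 4-methoxyphenyl member.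

There remains the end of the step, the finished five-membered ring in each member. The reaction energy in electronic energy between the separate, relaxed molecules of the two sides at ωB97M-V/def2-TZVP//B3LYP-D3(BJ)/def2-SVP in the gas phase for the trimethylsilyl member, -20.6 kcal/mol, is higher than that for the 4-methoxyphenyl member, -26.2 kcal/mol.

Finally, for the two barriers, the barrier in electronic energy above the separated molecules at B3LYP-D3(BJ)/def2-SVP in the gas phase for the 4-methoxyphenyl member, 11.0 kcal/mol, is lower than that for the trimethylsilyl member, 12.7 kcal/mol.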